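`C[CH2:8][OH:1].FC(F)(F)[C:2](c1ccc(Br)cc1)=[O:9]`

What is the barrier of the step below, and how does the quoted number depend on the kind of energy, the level and the medium?

C2 carries a trifluoromethyl group and a bromophenyl ring beside its double bond to O9. C8 carries a methyl group, H8 and O1, and O1 carries H1. The reaction as drawn is `C[CH2:8][OH:1].FC(F)(F)[C:2](c1ccc(Br)cc1)=[O:9]>>C[CH:8]=[O:1].FC(F)(F)[C@@H:2](c1ccc(Br)cc1)[OH:9]`.

As drawn, from left to right, this step is an uncatalysed transfer of two hydrogens from an alcohol to a carbonyl group.

H8 passes from C8 to C2, and H1 passes from O1 to O9. Thus H8-C8 and O1-H1 break, while H8-C2 and H1-O9 form. C8-O1 rises to a double bond and C2-O9 drops to a single bond.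

The forecaster reasoned that the hydride had to move between two carbons while the proton shifted between the oxygens. It thought this demanding with no metal or acid to assist. The forecaster expected the trifluoromethyl group to make C2 very electrophilic. It reasoned that the barrier should therefore sit below that of a plain aryl ketone. The forecaster judged that this help would stay partial.

For the energy of reaction, trading a ketone carbonyl for an aldehyde carbonyl would ordinarily be slightly uphill. The forecaster argued that the trifluoromethyl group would destabilize the ketone. It reasoned that the product alcohol would relieve this. It concluded that the step should release energy.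

To put a number on the barrier, a convention is needed: the level is ωB97M-V/def2-TZVP//B3LYP-D3(BJ)/def2-SVP in the gas phase, the energies are given in electronic energy and a barrier is counted from the separated molecules, unless something else is named. The calculation gives a 26.3 kcal/mol barrier in electronic energy above the separated molecules at ωB97M-V/def2-TZVP//B3LYP-D3(BJ)/def2-SVP in the gas phase. Concerning this quantity, the blind forecast of 33.0 kcal/mol for the barrier in electronic energy above the separated molecules at ωB97M-V/def2-TZVP//B3LYP-D3(BJ)/def2-SVP in the gas phase came out 6.7 kcal/mol too high.

The kinds of energy now follow one another. Next comes a 22.9 kcal/mol barrier in electronic energy with zero-point energy above the separated molecules at ωB97M-V/def2-TZVP//B3LYP-D3(BJ)/def2-SVP in the gas phase.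

The enthalpy of activation is the enthalpy of the saddle point minus that of the reactants, with the zero-point and thermal terms counted in.

For this kind, the saddle point has a 22.2 kcal/mol barrier in enthalpy above the separated molecules at ωB97M-V/def2-TZVP//B3LYP-D3(BJ)/def2-SVP in the gas phase. The step then shows a 35.0 kcal/mol barrier in free energy (harmonic, 1 atm) above the separated molecules at ωB97M-V/def2-TZVP//B3LYP-D3(BJ)/def2-SVP in the gas phase. Moving the standard state yields a 33.1 kcal/mol barrier in free energy (harmonic, 1 M) above the separated molecules at ωB97M-V/def2-TZVP//B3LYP-D3(BJ)/def2-SVP in the gas phase. A separate treatment of the low modes brings a 36.0 kcal/mol barrier in free energy (low modes after Grimme, 1 atm) above the separated molecules at ωB97M-V/def2-TZVP//B3LYP-D3(BJ)/def2-SVP in the gas phase. Moving the standard state once again leads to a 34.1 kcal/mol barrier in free energy (low modes after Grimme, 1 M) above the separated molecules at ωB97M-V/def2-TZVP//B3LYP-D3(BJ)/def2-SVP in the gas phase.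

Turning to the level of theory, one set of structures, the saddle point and the minima on both sides as optimised at B3LYP-D3(BJ)/def2-SVP, gives a barrier in electronic energy above the separated molecules in the gas phase of 17.5 kcal/mol at B3LYP-D3(BJ)/def2-SVP, 27.2 kcal/mol at B3LYP/6-31G(d), 21.0 kcal/mol at B3LYP-D3(BJ)/6-31G(d), 24.0 kcal/mol at M06-2X/6-31G(d) and 26.3 kcal/mol at ωB97M-V/def2-TZVP. Set against the level of the geometries, from B3LYP-D3(BJ)/def2-SVP to B3LYP/6-31G(d)//B3LYP-D3(BJ)/def2-SVP the barrier, counted from the separated molecules, rises by 9.7 kcal/mol; both barriers are in electronic energy in the gas phase. In the second comparison, from B3LYP-D3(BJ)/def2-SVP to B3LYP-D3(BJ)/6-31G(d)//B3LYP-D3(BJ)/def2-SVP the barrier, counted from the separated molecules, rises by 3.5 kcal/mol; both barriers are in electronic energy in the gas phase. The third comparison runs the same way: from B3LYP-D3(BJ)/def2-SVP to M06-2X/6-31G(d)//B3LYP-D3(BJ)/def2-SVP the barrier, counted from the separated molecules, rises by 6.5 kcal/mol; both barriers are in electronic energy in the gas phase.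

Solvent shifts come last. With the first continuum, going from the gas phase to a conductor-like polarizable continuum model of acetonitrile at B3LYP-D3(BJ)/def2-SVP, in electronic energy, raises the barrier, counted from the separated molecules, by 1.9 kcal/mol. With the second, going from the gas phase to the SMD (solvation model based on density) continuum model of acetonitrile at B3LYP-D3(BJ)/def2-SVP, in electronic energy, raises the barrier, counted from the separated molecules, by 1.1 kcal/mol. With the third, going from the gas phase to a conductor-like polarizable continuum model of toluene at B3LYP-D3(BJ)/def2-SVP, in electronic energy, raises the barrier, counted from the separated molecules, by 1.2 kcal/mol.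

The step leads on to its products. The separated sides show a reaction energy that comes to -4.4 kcal/mol in electronic energy between the separate, relaxed molecules of the two sides at ωB97M-V/def2-TZVP//B3LYP-D3(BJ)/def2-SVP in the gas phase. The path shows a reaction energy that comes to -7.3 kcal/mol in electronic energy between the minima at the two ends of the path at ωB97M-V/def2-TZVP//B3LYP-D3(BJ)/def2-SVP in the gas phase. The geometry level shows a reaction energy that comes to -6.0 kcal/mol in electronic energy between the minima at the two ends of the path at B3LYP-D3(BJ)/def2-SVP in the gas phase. The blind forecast of -5.0 kcal/mol for the reaction energy in electronic energy between the separate, relaxed molecules of the two sides at ωB97M-V/def2-TZVP//B3LYP-D3(BJ)/def2-SVP in the gas phase came out 0.6 kcal/mol too low, which counts as a hit.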